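`Br[C:9]([CH:8]=[CH2:7])=[CH2:2].CC[CH:6]=[O:5]`

The ring of atoms in which the bonds change has six members: C2, C9, C8 and C7 from one molecule, C6 and O5 from the other. This path goes through the exo transition state.

Starting materials, for later me. The first is `Br[C:9]([CH:8]=[CH2:7])=[CH2:2]`, a four-carbon open-chain diene. C2 and C7 are its two terminal methylene carbons, and C9 and C8 are the inner carbons. The bromine sits on C9, so it is directly attached to one of the ring atoms and stands next to the terminal carbon C2. C8 carries a hydrogen and C7 carries two, with no other group on that side of the chain. The second molecule is propanal, `CC[CH:6]=[O:5]`. Its carbonyl carbon C6 bears a hydrogen and an ethyl group, and its oxygen O5 bears nothing else.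

Now the bond changes, all in the same step. C7-C6 forms, joining one terminal carbon of the diene to the aldehyde carbon, and C2-O5 forms, joining the other terminal carbon to the aldehyde oxygen. C6-O5 drops to a single bond. In the diene, C9-C2 and C7-C8 each drop to a single bond, while C8-C9 rises to a double bond. No atom leaves, so every atom of both molecules ends up in the one product.

The product is `CC[C@@H:6]1[CH2:7][CH:8]=[C:9](Br)[CH2:2][O:5]1`, a six-membered ring of five carbons and one oxygen, with one ring double bond. The bromine stays on C9, now a carbon of that double bond. C2 is a methylene between C9 and O5, and C7 is a methylene between C6 and C8. The ethyl group stays on C6, which now holds O5, C7, the ethyl group and a hydrogen, and is drawn as a stereocentre.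

As drawn, this reaction is a hetero-Diels-Alder reaction of a diene with a heterodienophile; a card of that class is counted over 54 such reactions that we have computed ourselves, each with a path that joins its two ends; all of them are computed here along the path that takes the exo approach, form pairings other than those of a cyclopentadiene, a furan, butadiene or a 1-substituted open-chain diene with an aliphatic aldehyde, and have 7 to 10 non-hydrogen atoms in all. Energies are electronic energies at ωB97M-V/def2-TZVP//B3LYP-D3(BJ)/def2-SVP in the gas phase; a barrier counts from the separated molecules. The card's barriers have a median of 22.3 kcal/mol; eight of ten lie between 19.9 kcal/mol and 29.4 kcal/mol. With each member left out in turn, the median of the others misses its barrier by 2.8 kcal/mol on the mean and comes within two kcal/mol for 52% of them. This reaction's own estimate, made without it, is 22.3 kcal/mol. The barrier from the calculation itself is 29.2 kcal/mol. That lies inside the span of the card's middle eight tenths. The estimate missed by 6.9 kcal/mol, too low; that is larger than the card's mean error of 2.8 kcal/mol. At the saddle point, for C7-C6 the card's middle eight tenths run from 1.74 Å to 2.08 Å, the card's estimate is 1.95 Å, the calculated length 2.09 Å; for C2-O5 the card's middle eight tenths run from 2.00 Å to 2.30 Å, the card's estimate is 2.19 Å, the calculated length 2.00 Å. Judged by how far the bond changes have come, the transition state is central.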